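`COC(=O)[C:9](C)=[N+:1]=[N-:7].N#C[C:3]#[CH:2]`

C9-C2 and N7-C3 are the two bonds to make, none is drawn as breaking, and the whole step reads `COC(=O)[C:9](C)=[N+:1]=[N-:7].N#C[C:3]#[CH:2]>>COC(=O)[C@@:9]1(C)[N:1]=[N:7][C:3](C#N)=[CH:2]1`.

The step drawn here, read from left to right, is a 1,3-dipolar cycloaddition of a diazo compound to an alkyne.

Two molecules stand on the left. The diazo compound is a methyl ester: C9 carries a methyl group and the ester group and is double-bonded to N1, which has the formal plus charge, and the terminal N7 has the formal minus charge. In the alkyne, C2 carries one hydrogen, C3 carries the cyano group, and a triple bond joins C2 to C3. One molecule stands on the right, a ring of five atoms running C9, N1, N7, C3, C2, with no formal charges. The new C9-C2 bond joins the diazo carbon to the hydrogen-bearing alkyne carbon, and the new N7-C3 bond joins the terminal nitrogen to the cyano-bearing carbon. C9-N1 drops to a single bond, and C2-C3 drops to a double bond. N1 and N7 are joined by a double bond in the ring. C9 has four different partners on the right, namely the methyl group, the ester carbon, N1 and C2, and the product is drawn as one stereoisomer at that centre.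

The energies are electronic, in the gas phase; the geometries come from B3LYP-D3(BJ)/def2-SVP and stay the same at both levels; a reaction energy is the difference between the separate, relaxed molecules of the two sides.

From B3LYP-D3(BJ)/def2-SVP to ωB97M-V/def2-TZVP this step's reaction energy goes from -43.3 kcal/mol to -48.7 kcal/mol; that is a shift of -5.4 kcal/mol.

Among the 479 steps counted for this class, the shift has a median of -2.4 kcal/mol, eight of ten from -4.2 kcal/mol to -0.6 kcal/mol; this step, one of those counted, lies under that span.

On a further step of the class, take 2.4 kcal/mol off the value at B3LYP-D3(BJ)/def2-SVP, and the result estimates its reaction energy at ωB97M-V/def2-TZVP; the margin is 1.8 kcal/mol (how far the span above reaches from its median); the margin is on the shift between the two levels alone, not on how accurate either level is.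

On this step: -43.3 kcal/mol less 2.4 kcal/mol gives -45.7 kcal/mol; the calculation at ωB97M-V/def2-TZVP has -48.7 kcal/mol, 3.0 kcal/mol away, outside the margin.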